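`C/[N:7]=[N+:5](\C)[N-:9]C(=O)C(F)(F)F.C[C:6]([N+](=O)[O-])=[CH2:8]`

Two new bonds have to be made, N7-C6 and N9-C8, and the ring closes through them. N7-N5 drops to a single bond, and C6-C8 drops to a single bond. The reaction as drawn: `C/[N:7]=[N+:5](\C)[N-:9]C(=O)C(F)(F)F.C[C:6]([N+](=O)[O-])=[CH2:8]>>C[N:7]1[N:5](C)[N:9](C(=O)C(F)(F)F)[CH2:8][C@@:6]1(C)[N+](=O)[O-]`

I read the azimine first, `C/[N:7]=[N+:5](\C)[N-:9]C(=O)C(F)(F)F`. It is a chain of three nitrogens with N5 in the middle. N5 carries a methyl group and the formal positive charge, N7 carries the other methyl group, and N9 carries the formal negative charge and a carbonyl group with a trifluoromethyl group on it. In the alkene `[CH2:8]=[C:6](C)[N+](=O)[O-]`, C8 is the methylene end, and C6 carries a methyl group and the nitro group. So N7 has to find C6, and N9 has to find C8. The product `CN1N(C(=O)C(F)(F)F)C[C@@](C)([N+](=O)[O-])N1C` holds a five-membered ring of three nitrogens and two carbons, with the methyl group and the nitro group on the same ring carbon. Both alkene carbons end up in the ring, and so do all three nitrogens.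

The step drawn here, read from left to right, is a 1,3-dipolar cycloaddition of an azimine to an alkene.

As someone who has to make this ring, I want to see how the two new bonds share the work, and how high the climb is. The calculation follows one path, through an endo transition state. Two conventions come first. Charges are IAO charges and bond orders are Wiberg bond orders in the IAO basis. Unless something else is named, an energy here is an electronic energy at B3LYP-D3(BJ)/def2-SVP in the gas phase, and a barrier is counted from the complex of the two partners.

Where does the transition state lie on the way from the two partners to the ring? The transition state lies at 42% of the stretch of the path in which the bonds change. The two distances to read there are N7-C6 and N9-C8. 42% into the stretch of the path in which the bonds change, the electronic energy at B3LYP-D3(BJ)/def2-SVP in the gas phase stands at 9.5 kcal/mol above the complex of the two partners; N7-C6 is 2.37 Å long (bond order 0.22), N9-C8 is 1.91 Å long (0.49).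

The climb comes out as a 9.5 kcal/mol barrier in electronic energy above the complex of the two partners at B3LYP-D3(BJ)/def2-SVP in the gas phase. A second calculation on the same structures has a 14.2 kcal/mol barrier in electronic energy above the complex of the two partners at ωB97M-V/def2-TZVP//B3LYP-D3(BJ)/def2-SVP in the gas phase.

Which of the two new bonds has come further at the transition state? At the transition state, N7-C6 is less advanced than N9-C8. How far have the bond changes come there on average? Judged by how far the bond changes have come at the transition state, 34% on average (under 40% early, over 60% late), the transition state is early; the per cent of the stretch says where it lies on the way, which is another measure. And do N7-C6 and N9-C8 change together or one after the other? Along the path N7-C6 lags behind N9-C8. In the calculation, N9-C8 is half changed at 42% of the stretch of the path in which the bonds change, and N7-C6 is half changed at 71% of that stretch. Along the path the bonds change in one stage.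

Now on toward the ring: N7-C6 and N9-C8 are the bonds to read once more. 98% into the stretch of the path in which the bonds change, the electronic energy at B3LYP-D3(BJ)/def2-SVP in the gas phase stands at 18.7 kcal/mol below the complex of the two partners; N7-C6 is 1.51 Å long (bond order 0.96), N9-C8 is 1.47 Å long (0.96). The point at 98% of that stretch is not the path's end: its energy stands 7.8 kcal/mol above the minimum at the product end of the path. The calculation finds a -26.5 kcal/mol reaction energy in electronic energy between the minima at the two ends of the path at B3LYP-D3(BJ)/def2-SVP in the gas phase.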